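Let us begin with the forecaster's view. The forecaster saw the structures, the bonds that change, the level and the medium, and it saw no number of the calculation. We write the same reaction on the board: `O=c1o[cH:9][cH:6][cH:7][cH:5]1.O=[N+]([O-])[CH:8]=[CH2:4]>>O=C1O[C@@H:9]2[CH:6]=[CH:7][C@H:5]1[CH2:4][C@@H:8]2[N+](=O)[O-]`. As drawn, from left to right, this step is a Diels-Alder reaction of a 2-pyrone with an alkene. Partner A is `O=c1[cH:5][cH:7][cH:6][cH:9]o1`, which bears C5, C6, C7 and C9, and partner B is `[CH2:4]=[CH:8][N+](=O)[O-]`, which bears C4 and C8.

Let us read the drawing slowly. Partner A is a ring of six atoms, one of them oxygen. C9 is bonded to that ring oxygen, and C5 is bonded to the carbonyl carbon. Partner B carries its nitro group on C8, and C4 is the methylene end. Two bonds form, C5-C4 and C9-C8.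

The forecaster reasoned from these structures alone. It reasoned that the ring oxygen would feed electron density through the conjugated system, and that C5 would receive most of it. C9 should be the less nucleophilic end. The forecaster argued that the nitro group would make C4 the electrophilic end. So C5-C4 should be the tighter bond at the transition state, and C9-C8 should stay clearly longer. The forecaster judged that the nitro group would be a strong activator, and that the gap between the frontier orbitals would be small. Lost conjugation in the ring should add some cost. The forecaster concluded that these two effects would balance to fix the barrier. The forecaster inferred that long bonds and a mild distortion of partner A would place the transition state early on the path.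

Now we turn to the calculation. The optimised transition state has a single imaginary frequency of 484i cm-1, and the path runs in one stage. We take the new bond at C5 to begin with. The structure has a C5-C4 distance of 2.12 Å at the transition state. The forecast of 2.10 Å for C5-C4 was 0.02 Å too short, which counts as a hit. Now the new bond at C9, where the calculation has a C9-C8 distance of 2.28 Å. The forecast of 2.55 Å for C9-C8 was 0.27 Å too long. The finished bonds come to a C5-C4 distance of 1.56 Å at the product end of the path and a C9-C8 distance of 1.55 Å. Let us look at the motion itself. C5-C4 makes up 49% of the stretching of the two forming bonds in the imaginary mode, and C9-C8 makes up 51% of the stretching of the two forming bonds in the imaginary mode.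

Next comes the energy. The setting, unless another is named: electronic energy, M06-2X/def2-TZVP//B3LYP-D3(BJ)/def2-SVP, the gas phase, with a barrier measured from the separated molecules. Across the whole step we have a -27.7 kcal/mol reaction energy at M06-2X/def2-TZVP//B3LYP-D3(BJ)/def2-SVP in the gas phase, in electronic energy, between the separate, relaxed molecules of the two sides. The climb to the transition state comes out as an 18.6 kcal/mol barrier at M06-2X/def2-TZVP//B3LYP-D3(BJ)/def2-SVP in the gas phase, in electronic energy, above the separated molecules. The blind forecast of 17.0 kcal/mol for the barrier in electronic energy above the separated molecules at M06-2X/def2-TZVP//B3LYP-D3(BJ)/def2-SVP in the gas phase was 1.6 kcal/mol too low, which counts as a hit.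

We go back to the two partners on their own and write down their frontier orbitals. For the ring we have the HOMO of partner A at -6.7 eV at B3LYP-D3(BJ)/def2-SVP and the LUMO of partner A at -1.9 eV at B3LYP-D3(BJ)/def2-SVP. Beside them go the HOMO of partner B at -8.2 eV at B3LYP-D3(BJ)/def2-SVP and the LUMO of partner B at -2.7 eV at B3LYP-D3(BJ)/def2-SVP. Of the two pairings, the gap from the HOMO of partner A to the LUMO of partner B at B3LYP-D3(BJ)/def2-SVP, 4.0 eV, is smaller than the gap from the HOMO of partner B to the LUMO of partner A at B3LYP-D3(BJ)/def2-SVP, 6.3 eV.

Then we return to the transition state. The charges are IAO charges and the bond orders are of Wiberg's kind, in the IAO basis, at B3LYP-D3(BJ)/def2-SVP. Between the partners, partner A has given up 0.11 e of charge at the transition state, and partner B has taken up 0.11 e of charge at the transition state.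

What do the bonds of the two partners look like there? The ring of partner A has a C7-C6 bond order of 1.49 at the transition state, with a C5-C7 bond order of 1.32 and a C6-C9 bond order of 1.35. Partner B has a C4-C8 bond order of 1.43.

And how far have the two new bonds come? The calculation has a C5-C4 bond order of 0.44 and a C9-C8 bond order of 0.32. C5-C4 has made 45% of its change in bond order, and C9-C8 has made 33% of its change in bond order. On average the two forming bonds stand at 39% of their change in bond order. The pair has a synchronicity of 0.85 at the transition state. The blind forecast that the transition state would be early holds: the saddle point is early.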